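`C[C:7]1(C)[C:4](=O)[C@H:8](C)[CH2:3]1`

The ring in which the bonds change is the four-membered carbon ring of the ketone, read round as C7, C4, C8, C3: `C[C:7]1(C)[C:4](=O)[C@H:8](C)[CH2:3]1>>C[C:7](C)=[CH2:3].C[CH:8]=[C:4]=O`. A class here gathers steps in which the same bonds change; in this step two carbon-carbon bonds break and two carbon-carbon single bonds become double bonds; its fellow members are steps that start from one molecule, from two public data sets, recomputed here. For the class it counts which bonds change and which of them share an atom, nothing else in the molecule; no member has more than 10 non-hydrogen atoms.

Start with the reactant, a cyclobutanone carrying three methyl groups. C4 is the carbonyl carbon, double-bonded to oxygen, with C7 and C8 as its ring neighbours. C7 is quaternary: two methyl groups, plus ring bonds to C4 and C3. C8 bears one methyl group and one hydrogen, and it is the one stereocentre as drawn. C3 is the ring methylene, with two hydrogens and bonds to C7 and C8. Worth noting for myself: the two ring bonds that break share no atom. C7-C4 breaks and C8-C3 breaks, which cuts the ring into two pieces of two ring atoms each, one holding C7 and C3, the other holding C8 and C4. Two molecules come out of one. C7-C3 rises to a double bond: this is isobutene, with both methyl groups on C7 and two hydrogens on C3. C8-C4 rises to a double bond: this is methylketene, where C8 bears a methyl group and a hydrogen and is a stereocentre no more, and C4 has double bonds to both C8 and oxygen.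

In this class one molecule passes through the saddle point; level, geometries and harmonic frequencies: B3LYP-D3(BJ)/def2-SVP; an ideal gas, 298.15 K, 1 atm; barriers count from the minimum at the reactant end of the path. To reach a free energy of activation the electronic barrier is corrected for zero-point energy, for thermal enthalpy and, through minus the temperature times its change, for entropy. This step has an electronic barrier of 50.2 kcal/mol; in free energy it stands at 47.5 kcal/mol: a correction of -2.7 kcal/mol. Taken alone the entropy term amounts to -0.4 kcal/mol; with one molecule, translation is kept and rotation nearly so, and what changes is vibration. In the 63 steps counted for this class the median correction is -3.3 kcal/mol, four in five from -5.0 kcal/mol to -1.7 kcal/mol; this step's correction lies inside that range. On a further step of the class take 3.3 kcal/mol off the electronic barrier and keep a margin of 1.7 kcal/mol: that held in at least four of five counted steps. Here: 46.9 kcal/mol with the median correction, 47.5 kcal/mol by the calculation: 0.6 kcal/mol apart, inside the margin.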